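Notes to self on the nitroso shift with ring closure. What the forecaster could see: the two drawn structures, the list of bonds that change, the method and the medium. What it could not see: any energy, any length, any bond order from the calculation.

The structures first. The reactant is `O=CCCN=O`, a chain of three carbons with an aldehyde at one end and a nitroso group at the other. The product is `O=NOC1CC1`, a three-membered carbon ring that carries a nitrite ester group on one ring carbon. With labels the step reads `O=[N:9][CH2:6]C[CH:1]=[O:8]>>O=[N:9][O:8][CH:1]1C[CH2:6]1`. C6-N9 breaks. C6-C1 forms and closes the carbon ring. N9-O8 forms, and that puts the nitroso nitrogen on the former carbonyl oxygen. C1-O8 drops to a single bond. At the saddle point the reacting atoms C6, C1, O8 and N9 make a ring of four atoms.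

Now the forecast. The forecaster reasoned that the carbon-nitrogen bond of the nitroso compound would be weak and that this would help the step along. It argued that the closing of a small ring and the disruption of the carbonyl double bond should cost energy already at the saddle point. The forecaster thought that nothing on the chain would steady a separation of charge, and it thought that the incoming nitrogen would only partly make up for negative charge building on O8. It also expected poor orbital overlap in so tight an arrangement. The forecaster judged the two ends of the step to be roughly level in energy. With several bonds changing at once, it expected a saddle point midway between the two ends. Both C6-C1 and C6-N9 should be stretched there, and the forecaster thought the breaking bond would be the longer of the two because it was thought to start out long.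

On to the computed geometry. C6-N9 is a normal single bond to begin with: the optimised minimum has C6-N9 measuring 1.49 Å at the reactant end of the path. At the top of the path the structure shows C6-N9 measuring 2.40 Å at the transition state. For this distance, the forecast of 2.15 Å for C6-N9 is 0.25 Å shorter than the calculated value. The ring-closing contact comes next, with C6-C1 measuring 1.88 Å, against C6-C1 measuring 1.50 Å at the product end of the path. The blind forecast of 2.05 Å for C6-C1 at the transition state is 0.17 Å longer than the calculated value. The third contact is N9-O8 measuring 1.98 Å, on its way to N9-O8 measuring 1.41 Å at the product end of the path.

How far has each bond come? A convention is needed here: the charges are IAO charges and the bond orders are of Wiberg's kind, in the IAO basis, at B3LYP-D3(BJ)/def2-SVP. In these terms C6-N9 stands at 68% of its change in bond order at the transition state, while C6-C1 stands at 48% of its change in bond order. For the nitrogen-oxygen contact, N9-O8 stands at 35% of its change in bond order. The carbonyl bond keeps a bond order of 1.37 for C1-O8. Averaged, the three forming and breaking bonds have made 50% of their change in bond order on average. Where the saddle point lies along the path: the blind forecast that the transition state would be central holds: the saddle point is central.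

Last, the energies, and the convention for them: unless something else is named, an energy here is an electronic energy at M06-2X/def2-TZVP on geometries from B3LYP-D3(BJ)/def2-SVP in the gas phase, and a barrier is counted from the minimum at the reactant end of the path. Between the two ends the calculation finds a 16.9 kcal/mol reaction energy in electronic energy between the minima at the two ends of the path at M06-2X/def2-TZVP//B3LYP-D3(BJ)/def2-SVP in the gas phase. At this level of theory the step is more uphill than the forecaster's guess of roughly level ends. The climb to the four-atom ring comes out as a barrier of 57.6 kcal/mol in electronic energy above the minimum at the reactant end of the path at M06-2X/def2-TZVP//B3LYP-D3(BJ)/def2-SVP in the gas phase. As to its height, the blind forecast of 44.0 kcal/mol for the barrier in electronic energy above the minimum at the reactant end of the path at M06-2X/def2-TZVP//B3LYP-D3(BJ)/def2-SVP in the gas phase lies 13.6 kcal/mol under the calculated value.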